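Four bonds to hydrogen change in this reaction, and the labelled scheme shows which: `C[C:13]1=[CH:4][CH:6]=[C:8](C2CC2)[CH2:7][CH2:3]1.[CH:5]#[CH:9]>>C[c:13]1[cH:4][cH:6][c:8](C2CC2)[cH:7][cH:3]1.[CH2:5]=[CH2:9]`. H7-C7 and C3-H3 break, while H7-C5 and H3-C9 form, so two bonds break and two bonds form. Both departing hydrogens stand on neighbouring ring carbons, C7 and C3, the two methylene positions of the six-membered ring of `C[C:13]1=[CH:4][CH:6]=[C:8](C2CC2)[CH2:7][CH2:3]1`. Both hydrogens arrive on the alkyne, one at each of its carbons, H7 at C5 and H3 at C9. C5-C9 is drawn triple on the left and double on the right. The ring remains six-membered and keeps its methyl group on C13 and its cyclopropyl group on C8. C7-C3 gains double-bond character, and so do C7-C8, C3-C13 and C4-C6. C13-C4 and C6-C8, drawn double on the left, become bonds of the ring in `Cc1ccc(C2CC2)cc1`, and the second product is `C=C`.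

As drawn, from left to right, this step is a transfer of two hydrogens from a cyclohexadiene to an alkyne, drawn as one step.

How high is the barrier of this step, and how far does its number differ from one level of theory to another? What reaction energy stands beside each barrier? The saddle point and the minima on both sides were optimised at B3LYP-D3(BJ)/def2-SVP, the geometry's own level, and each other level enters as a single point on those geometries. The setting, unless another is named: electronic energy, B3LYP-D3(BJ)/def2-SVP, the gas phase, with a barrier measured from the separated molecules.

The optimised saddle point lies at a barrier that comes to 22.4 kcal/mol above the separated molecules, in electronic energy at B3LYP-D3(BJ)/def2-SVP in the gas phase. Between the two sides of the reaction, the calculation finds a reaction energy that comes to -53.2 kcal/mol between the separate, relaxed molecules of the two sides, in electronic energy at B3LYP-D3(BJ)/def2-SVP in the gas phase.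

What does B3LYP/def2-SVP give on these geometries? This single point yields a barrier that comes to 27.6 kcal/mol above the separated molecules, in electronic energy at B3LYP/def2-SVP//B3LYP-D3(BJ)/def2-SVP in the gas phase. Beside it stands a reaction energy that comes to -53.6 kcal/mol between the separate, relaxed molecules of the two sides, in electronic energy at B3LYP/def2-SVP//B3LYP-D3(BJ)/def2-SVP in the gas phase. Set against B3LYP-D3(BJ)/def2-SVP, B3LYP/def2-SVP//B3LYP-D3(BJ)/def2-SVP raises the barrier, counted from the separated molecules, by 5.2 kcal/mol; both barriers are in electronic energy in the gas phase.

The next functional on the same basis set is that of PBE0-D3(BJ)/def2-SVP. Its single point yields a barrier that comes to 19.6 kcal/mol above the separated molecules, in electronic energy at PBE0-D3(BJ)/def2-SVP//B3LYP-D3(BJ)/def2-SVP in the gas phase. For the overall step there is a reaction energy that comes to -53.3 kcal/mol between the separate, relaxed molecules of the two sides, in electronic energy at PBE0-D3(BJ)/def2-SVP//B3LYP-D3(BJ)/def2-SVP in the gas phase. Set against B3LYP-D3(BJ)/def2-SVP, PBE0-D3(BJ)/def2-SVP//B3LYP-D3(BJ)/def2-SVP lowers the barrier, counted from the separated molecules, by 2.8 kcal/mol; both barriers are in electronic energy in the gas phase.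

What does M06-2X/def2-TZVP assign to the same saddle point? The answer is a barrier that comes to 32.7 kcal/mol above the separated molecules, in electronic energy at M06-2X/def2-TZVP//B3LYP-D3(BJ)/def2-SVP in the gas phase. The two sides of the reaction are separated by a reaction energy that comes to -48.3 kcal/mol between the separate, relaxed molecules of the two sides, in electronic energy at M06-2X/def2-TZVP//B3LYP-D3(BJ)/def2-SVP in the gas phase. Set against B3LYP-D3(BJ)/def2-SVP, M06-2X/def2-TZVP//B3LYP-D3(BJ)/def2-SVP raises the barrier, counted from the separated molecules, by 10.3 kcal/mol; both barriers are in electronic energy in the gas phase.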